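How close to the open chain does the top of the pass lie on the way to this ring? Let us put the step on the board: `N#Cc1ccc([C:4]#[N+:7][CH-:5][C:1](C(F)(F)F)=[CH2:9])cc1>>N#Cc1ccc([C:4]2=[N:7][CH:5]=[C:1](C(F)(F)F)[CH2:9]2)cc1`. The step drawn here, read from left to right, is a 1,5-electrocyclisation of a C-vinyl nitrile ylide.

We read the left side along the chain. C4 carries a benzene ring, and that ring bears a cyano group in the para position. C4 is triply bonded to N7, which has the formal plus charge. N7 is joined to C5, which has the formal minus charge, and C5 is joined to C1. C1 holds the trifluoromethyl group and a double bond to the methylene end, C9. The two ends of the chain are therefore C4 and C9, and the drawing asks for one new bond between them: C4-C9 forms. No bond breaks. The product on the right is a five-membered ring. To reach it, we redraw the electrons: C4-N7 goes from triple to double, C1-C9 drops to a single bond, C5-C1 rises to a double bond, and both formal charges vanish.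

For what we read from here on, charges are IAO charges and bond orders are Wiberg bond orders in the IAO basis, at B3LYP-D3(BJ)/def2-SVP. Does charge shift on either end carbon on the way to the transition state? In the calculation we find -0.02 e on C4 at the reactant end of the path and 0.05 e on C4 at the transition state. The methylene end has -0.29 e on C9 at the reactant end of the path and -0.32 e on C9 at the transition state.

Now the new bond: how long is it at the top, and how far has it come? The optimised structure shows C4-C9 measuring 2.46 Å, and the path closes with C4-C9 measuring 1.51 Å at the product end of the path. C4-C9 stands at 25% of its change in bond order at the transition state. The same structure carries C4-C9 with a bond order of 0.32.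

And the bonds around it? Next to the nitrogen we see C4-N7 with a bond order of 1.88 and C5-N7 with a bond order of 1.41. Along the carbons stand C1-C9 with a bond order of 1.54 and C5-C1 with a bond order of 1.30.

Where does that place the saddle point between the two ends? This is an early transition state, and the path has a single stage.

How high is the pass, then? For the climb, here the level is ωB97M-V/def2-TZVP//B3LYP-D3(BJ)/def2-SVP in the gas phase, energies are told in electronic energy and a barrier is measured from the minimum at the reactant end of the path, save where something else is named. The calculation gives a 9.7 kcal/mol barrier in electronic energy above the minimum at the reactant end of the path at ωB97M-V/def2-TZVP//B3LYP-D3(BJ)/def2-SVP in the gas phase. And where does the step end? The ring closes with a reaction energy that comes to -52.9 kcal/mol in electronic energy between the minima at the two ends of the path at ωB97M-V/def2-TZVP//B3LYP-D3(BJ)/def2-SVP in the gas phase.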